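The bonds we have to make stand on the board in `O=C(C(F)(F)F)/[CH:4]=[S+:1]/[O-:7].FC(F)(F)[C:3]#[CH:5]>>O=C(C(F)(F)F)[C@H:4]1[S:1][O:7][CH:5]=[C:3]1C(F)(F)F`: C4-C3 forms, and O7-C5 forms. Nothing in the drawing breaks outright. C4-S1 drops to a single bond, and C3-C5 is a triple bond on the left and a double bond on the right. C3 carries a trifluoromethyl group, C5 carries its hydrogen, and the product holds a ring of five atoms: C4, S1, O7, C5 and C3. The step drawn here, read from left to right, is a 1,3-dipolar cycloaddition of a sulfine (a thiocarbonyl oxide) to an alkyne. This sulfine has two forms, and this step starts from the one with the larger group on carbon across from the oxygen; its barrier and reaction energy count from that form alone.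

We are looking at one saddle point for this step, with the reacting atoms in a ring of five atoms, s-trans at the carbonyl group on C4. It and the minima on both sides are optimised at B3LYP-D3(BJ)/def2-SVP, and each other level we bring in is a single point on those geometries. How high does this saddle point stand at each level? What does each level give for the reaction energy? And how far does each barrier lie from the one at the geometry's own level?

The level is B3LYP-D3(BJ)/def2-SVP in the gas phase, the energies are given in electronic energy and a barrier is counted from the separated molecules, unless something else is named. The optimised geometries give a barrier of 9.7 kcal/mol at B3LYP-D3(BJ)/def2-SVP in the gas phase, in electronic energy, above the separated molecules. Now the single points, one functional after another. The first keeps the functional of the geometry, takes a new basis set and gives a barrier of 18.5 kcal/mol at B3LYP-D3(BJ)/def2-TZVP//B3LYP-D3(BJ)/def2-SVP in the gas phase, in electronic energy, above the separated molecules. With that basis set held, the next single point changes the functional and gives a barrier of 17.5 kcal/mol at PBE0-D3(BJ)/def2-TZVP//B3LYP-D3(BJ)/def2-SVP in the gas phase, in electronic energy, above the separated molecules. Then we have two single points that share one functional on two basis sets. The first of this pair gives a barrier of 12.2 kcal/mol at M06-2X/6-31G(d)//B3LYP-D3(BJ)/def2-SVP in the gas phase, in electronic energy, above the separated molecules. The second of the pair gives a barrier of 14.4 kcal/mol at M06-2X/6-311+G(d,p)//B3LYP-D3(BJ)/def2-SVP in the gas phase, in electronic energy, above the separated molecules. The final single point uses the basis set of the geometry with another functional and gives a barrier of 15.4 kcal/mol at ωB97X-D/def2-SVP//B3LYP-D3(BJ)/def2-SVP in the gas phase, in electronic energy, above the separated molecules.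

Now the reaction energies, in the same order. The optimised geometries give a reaction energy of -70.2 kcal/mol at B3LYP-D3(BJ)/def2-SVP in the gas phase, in electronic energy, between the separate, relaxed molecules of the two sides. The first single point brings a reaction energy of -51.0 kcal/mol at B3LYP-D3(BJ)/def2-TZVP//B3LYP-D3(BJ)/def2-SVP in the gas phase, in electronic energy, between the separate, relaxed molecules of the two sides. The second brings a reaction energy of -59.9 kcal/mol at PBE0-D3(BJ)/def2-TZVP//B3LYP-D3(BJ)/def2-SVP in the gas phase, in electronic energy, between the separate, relaxed molecules of the two sides. The pair that shares one functional brings a reaction energy of -74.2 kcal/mol at M06-2X/6-31G(d)//B3LYP-D3(BJ)/def2-SVP in the gas phase, in electronic energy, between the separate, relaxed molecules of the two sides and a reaction energy of -69.4 kcal/mol at M06-2X/6-311+G(d,p)//B3LYP-D3(BJ)/def2-SVP in the gas phase, in electronic energy, between the separate, relaxed molecules of the two sides. The final single point brings a reaction energy of -74.9 kcal/mol at ωB97X-D/def2-SVP//B3LYP-D3(BJ)/def2-SVP in the gas phase, in electronic energy, between the separate, relaxed molecules of the two sides.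

Back to the barrier, and to how far each single point lies from the geometry's own level, taken in the same order. For the first single point, in electronic energy in the gas phase, the change from B3LYP-D3(BJ)/def2-SVP to B3LYP-D3(BJ)/def2-TZVP//B3LYP-D3(BJ)/def2-SVP raises the barrier, counted from the separated molecules, by 8.8 kcal/mol. For the second, in electronic energy in the gas phase, the change from B3LYP-D3(BJ)/def2-SVP to PBE0-D3(BJ)/def2-TZVP//B3LYP-D3(BJ)/def2-SVP raises the barrier, counted from the separated molecules, by 7.8 kcal/mol. Within the pair that shares one functional, in electronic energy in the gas phase, the change from B3LYP-D3(BJ)/def2-SVP to M06-2X/6-31G(d)//B3LYP-D3(BJ)/def2-SVP raises the barrier, counted from the separated molecules, by 2.5 kcal/mol. For its partner, in electronic energy in the gas phase, the change from B3LYP-D3(BJ)/def2-SVP to M06-2X/6-311+G(d,p)//B3LYP-D3(BJ)/def2-SVP raises the barrier, counted from the separated molecules, by 4.7 kcal/mol. For the final single point, in electronic energy in the gas phase, the change from B3LYP-D3(BJ)/def2-SVP to ωB97X-D/def2-SVP//B3LYP-D3(BJ)/def2-SVP raises the barrier, counted from the separated molecules, by 5.7 kcal/mol. Outside that comparison, for steps of this kind the more reliable ωB97M-V/def2-TZVP puts the reaction energy about 10 kcal/mol higher than M06-2X/6-311+G(d,p) does, which would make it about -59 kcal/mol for this step. ωB97M-V/def2-TZVP also gives this step a barrier of 20.4 kcal/mol.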